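Notes on one step, for later. The forecaster saw the structures, the bonds that change, the level and the medium; it saw no number from the calculation, no length, no energy, no bond order.

The step as drawn, with the reacting atoms labelled: `C[Si](C)(C)[C@:5]1(C)[C:9](C)=[CH:1][C:3]1=O>>C[Si](C)(C)/[C:5](C)=[C:9](\C)[CH:1]=[C:3]=O`. The step drawn here, read from left to right, is an electrocyclic ring opening of a cyclobutenone to a vinylketene.

Reading the left side: the molecule holds a four-membered ring. Going round it, C3 carries the carbonyl oxygen, C5 carries a trimethylsilyl group and a methyl group, C9 carries a methyl group, and C1 carries one hydrogen. C9 and C1 share the ring double bond. On the right side the ring is gone: C3 is doubly bonded to C1 and to the oxygen, and C5 is doubly bonded to C9. C3-C5 breaks. C3-C1 rises to a double bond, C9-C5 rises to a double bond, and C1-C9 drops to a single bond. One bond breaks and none forms outright; the other three only change their order. Three things to estimate from the drawing: the height of the barrier, the length of C3-C5 at the saddle point, and the place of the saddle point on the path.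

The forecaster reasoned that opening the four-membered ring should ease the climb. It argued that the silyl group would donate into the radical-like character building at C5, and that this would lower the barrier further. The forecaster expected the two sides to lie close in energy, with the product level with the ring or slightly above it. The forecaster judged that C3-C5 would be stretched well past a normal single bond at the saddle point. It thought that the π system would not yet be fully delocalized there. From this it concluded that the saddle point should sit near the middle of the path. The forecaster guessed a value for the barrier and a value for C3-C5 at the saddle point.

Now to the computed path. The path has a single stage. For energies, unless something else is named, an energy here is an electronic energy at B3LYP-D3(BJ)/def2-TZVP on geometries from B3LYP-D3(BJ)/def2-SVP in the gas phase, and a barrier is counted from the reactant at its lowest located minimum. The opening costs a barrier of 29.0 kcal/mol in electronic energy above the reactant at its lowest located minimum at B3LYP-D3(BJ)/def2-TZVP//B3LYP-D3(BJ)/def2-SVP in the gas phase. The blind forecast of 27.0 kcal/mol for the barrier in electronic energy above the reactant at its lowest located minimum at B3LYP-D3(BJ)/def2-TZVP//B3LYP-D3(BJ)/def2-SVP in the gas phase was 2.0 kcal/mol too low, which counts as a hit. For the two ends of the step, the calculation has a 0.9 kcal/mol reaction energy in electronic energy between the separate, relaxed molecules of the two sides at B3LYP-D3(BJ)/def2-TZVP//B3LYP-D3(BJ)/def2-SVP in the gas phase.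

Now the breaking bond. The geometry along the path has C3-C5 measuring 1.57 Å at the reactant end of the path and C3-C5 measuring 2.17 Å at the transition state. For that distance, the forecast of 2.15 Å for C3-C5 was 0.02 Å too short, which counts as a hit.

Charges and bond orders come next. For the bookkeeping, bond orders are Wiberg bond orders in the IAO basis and charges are IAO charges, at B3LYP-D3(BJ)/def2-SVP. On the carbonyl side of the breaking bond sits C3 with a charge of 0.37 e at the reactant end of the path, beside C3 with a charge of 0.40 e at the transition state. Its partner in that bond is C5 with a charge of -0.28 e at the reactant end of the path, beside C5 with a charge of -0.35 e at the transition state. The saddle-point structure carries a C3-C5 bond order of 0.38. The three order-changing bonds stand at a C3-C1 bond order of 1.37, a C9-C5 bond order of 1.32 and a C1-C9 bond order of 1.35. C3-C5 has made 63% of its change in bond order. As for where the saddle point lies on the path, the blind forecast that the transition state would be central does not hold: the transition state is late.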